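In `C[C:6]#[N+:2][CH2-:7].C/[CH:8]=[CH:5]/OC(F)(F)F>>C[C:6]1=[N:2][CH2:7][C@H:5](OC(F)(F)F)[C@H:8]1C`, the left-hand molecule has a methyl group on C6 and two hydrogens on C7, with the formal positive charge on N2 between them and the formal negative charge on C7. In the alkene, the two carbons of the double bond carry different groups: C8 bears a methyl group and C5 a trifluoromethoxy group, and the two groups are drawn trans across that bond.

The step drawn here, read from left to right, is a 1,3-dipolar cycloaddition of a nitrile ylide to an alkene.

As drawn, C6-C8 forms and C7-C5 forms in the same step, while C8-C5 drops to a single bond. The product has a five-membered ring of C6, N2, C7, C5 and C8. The methyl group from the ylide stays on C6, and a double bond joins C6 to N2. The methyl group on C8 and the trifluoromethoxy group on C5 now stand on neighbouring ring carbons.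

How high is the saddle point of this step, and what reaction energy belongs to it? How far do those numbers differ from one level to another?

The saddle point and the minima on both sides were optimised at B3LYP-D3(BJ)/def2-SVP, the geometry's own level. The level is B3LYP-D3(BJ)/def2-SVP in the gas phase, the energies are given in electronic energy and a barrier is counted from the separated molecules, unless something else is named. For this pair of molecules the calculation finds a barrier that comes to 4.6 kcal/mol above the separated molecules, in electronic energy at B3LYP-D3(BJ)/def2-SVP in the gas phase. The two ends of the step are separated by a reaction energy of -72.3 kcal/mol between the separate, relaxed molecules of the two sides, in electronic energy at B3LYP-D3(BJ)/def2-SVP in the gas phase.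

The remaining levels are single points on those same geometries, taken here one basis set after another. The first of them yields a barrier that comes to 3.4 kcal/mol above the separated molecules, in electronic energy at B3LYP-D3(BJ)/6-31G(d)//B3LYP-D3(BJ)/def2-SVP in the gas phase. For the whole step, the same single points give a reaction energy of -75.7 kcal/mol between the separate, relaxed molecules of the two sides, in electronic energy at B3LYP-D3(BJ)/6-31G(d)//B3LYP-D3(BJ)/def2-SVP in the gas phase. Set against B3LYP-D3(BJ)/def2-SVP, B3LYP-D3(BJ)/6-31G(d)//B3LYP-D3(BJ)/def2-SVP lowers the barrier, counted from the separated molecules, by 1.2 kcal/mol; both barriers are in electronic energy in the gas phase.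

The second set of single points yields a barrier that comes to 7.7 kcal/mol above the separated molecules, in electronic energy at B3LYP-D3(BJ)/def2-TZVP//B3LYP-D3(BJ)/def2-SVP in the gas phase. Its figure for the whole step is a reaction energy of -67.3 kcal/mol between the separate, relaxed molecules of the two sides, in electronic energy at B3LYP-D3(BJ)/def2-TZVP//B3LYP-D3(BJ)/def2-SVP in the gas phase. Set against B3LYP-D3(BJ)/def2-SVP, B3LYP-D3(BJ)/def2-TZVP//B3LYP-D3(BJ)/def2-SVP raises the barrier, counted from the separated molecules, by 3.1 kcal/mol; both barriers are in electronic energy in the gas phase. Outside that comparison, ωB97M-V/def2-TZVP, which benchmarks usually find more accurate, gives this step a reaction energy of -79.1 kcal/mol on the same geometries. ωB97M-V/def2-TZVP also gives this step a barrier of 8.4 kcal/mol, though there it is not clearly the better level.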